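Let us begin with what the forecaster had in front of it: the structures, the bonds that change, the level, the medium and the question. It had no number from the calculation. We write the step on the board: `C=[C:9]1[O:6][C:5](=O)[C@:8]1(C)C(=O)OCC>>C=[C:9]=[O:6].CCOC(=O)[C:8](C)=[C:5]=O`. The step drawn here, read from left to right, is a [2+2] cycloreversion of a 4-alkylidene beta-lactone to two ketenes.

Let us read the drawing. The ring has four atoms: C9, O6, C5 and C8. C9 carries the exocyclic methylene, C5 carries the ring carbonyl, and C8 carries a methyl group and an ester group. C8-C9 and C5-O6 break. C8-C5 rises to a double bond, and so does O6-C9. One ketene leaves with C5 and C8, bearing the methyl and ester groups on C8, and the small ketene leaves with C9 and O6.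

The forecaster reasoned that the barrier would be the price of breaking two sigma bonds while the pi systems reorganised. It judged that related ring systems would need strong heating. The forecaster thought that the ester and methyl groups on C8 would ease the barrier, since they should stabilise the developing cumulene there. The forecaster expected C5-O6 to stretch the further of the two, since that polar acyl bond should be weak toward heterolytic stretching and should draw help from the lone pairs on O6. The forecaster expected C8-C9 to lag behind with a smaller stretch. The forecaster concluded that the transition state would be central, since both bonds should be clearly elongated and neither should be fully broken.

Now we turn to the calculation, and we take the energies up front. What follows is electronic energy at ωB97M-V/def2-TZVP on geometries from B3LYP-D3(BJ)/def2-SVP in the gas phase wherever nothing else is named, with each barrier counted from the reactant at its lowest located minimum. For the overall step the calculation gives a reaction energy of 22.1 kcal/mol in electronic energy between the separate, relaxed molecules of the two sides at ωB97M-V/def2-TZVP//B3LYP-D3(BJ)/def2-SVP in the gas phase. The climb itself comes out as a barrier of 49.3 kcal/mol in electronic energy above the reactant at its lowest located minimum at ωB97M-V/def2-TZVP//B3LYP-D3(BJ)/def2-SVP in the gas phase. The blind forecast of 40.0 kcal/mol for the barrier in electronic energy above the reactant at its lowest located minimum at ωB97M-V/def2-TZVP//B3LYP-D3(BJ)/def2-SVP in the gas phase lies 9.3 kcal/mol under the calculated value.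

On to the geometry. The optimised transition state has the ester carbonyl s-trans to the forming C8-C5 double bond and carries a single imaginary frequency of 543i cm-1. The path has a single stage. Looking at the ring, the structure begins with C8-C9 at 1.52 Å at the reactant end of the path, and the saddle point has C8-C9 at 1.78 Å at the transition state. The forecast of 2.05 Å for C8-C9 is 0.27 Å longer than the calculated value. For the breaking carbon-oxygen bond we write down C5-O6 at 1.39 Å at the reactant end of the path and C5-O6 at 2.28 Å at the transition state. The forecast of 2.25 Å for C5-O6 is 0.03 Å shorter than the calculated value and counts as a hit.

How far along is each bond? By bond order is meant the Wiberg bond order in the IAO basis, by charge the IAO charge, at B3LYP-D3(BJ)/def2-SVP. The bond order of C8-C9 at the transition state, 0.57, is larger than that of C5-O6, 0.15. Within the two ketenes taking shape, we read a bond order of 1.18 for C8-C5 at the transition state and a bond order of 1.48 for O6-C9. In the motion across the saddle, C8-C9 makes up 51% of the stretching of the two breaking bonds in the imaginary mode, and C5-O6 makes up 49% of the stretching of the two breaking bonds in the imaginary mode. Progress tells us something else: C8-C9 stands at 40% of its change in bond order at the transition state, and C5-O6 stands at 85% of its change in bond order. At the transition state, C5-O6 is further along than C8-C9, and along the path C5-O6 changes before C8-C9. On average the two breaking bonds stand at 62% of their change in bond order at the transition state. The blind forecast that the transition state would be central does not hold: the transition state is late.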